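In `CC(C)(C)O[C:4]1=[C:7](Cl)[CH2:6][N:2]=[N:5][CH2:1]1>>CC(C)(C)O[C:4]([C:7](Cl)=[CH2:6])=[CH2:1].[N:2]#[N:5]`, the groups on the carbons next to the reacting atoms are a tert-butoxy group on C4 and a chlorine atom on C7. As drawn, from left to right, this step is a retro-Diels-Alder loss of dinitrogen from a 3,6-dihydropyridazine to a diene. The left side is one molecule, with a six-membered ring of four carbons and two nitrogens. Two methylene carbons stand in that ring: C6 links C7 to N2, and C1 links C4 to N5. The two carbon-nitrogen bonds that break therefore have different neighbours: C1-N5 starts from the carbon beside the oxygen-bearing C4, and C6-N2 from the carbon beside the chlorine-bearing C7. The right side holds two molecules. One is the diene `[CH2:6]=[C:7](Cl)[C:4](=[CH2:1])OC(C)(C)C`, an open chain of the four carbons C6, C7, C4 and C1. The other is dinitrogen, `[N:2]#[N:5]`, made of N2 and N5. C6-N2 and C1-N5 are gone on the product side. No pair of atoms that is unbonded on the left is bonded on the right. C6-C7 rises to a double bond, and so does C4-C1, while C7-C4 drops to a single bond. N5-N2, double in the ring, is triple in dinitrogen. By reaction energy is meant the difference between the separate, relaxed molecules of the two sides; electronic energies in the gas phase are used throughout; both levels are run on one set of geometries, from B3LYP-D3(BJ)/def2-SVP. From B3LYP-D3(BJ)/def2-SVP to B3LYP-D3(BJ)/def2-TZVP this step's reaction energy goes from -31.9 kcal/mol to -37.5 kcal/mol; that is a shift of -5.6 kcal/mol. Among the 345 steps counted for this class, the shift has its median at -6.1 kcal/mol; -6.6 kcal/mol to -5.5 kcal/mol holds eight of ten; this step, one of those counted, lies inside that span. As to a further step of the class, the reaction energy at B3LYP-D3(BJ)/def2-TZVP is estimated as the one at B3LYP-D3(BJ)/def2-SVP less 6.1 kcal/mol, with a margin of 0.6 kcal/mol, as far as that span reaches from the median; it is the shift's spread that the margin measures: how near either level comes to the true value is another matter. Worked on this step, -31.9 kcal/mol less 6.1 kcal/mol makes -38.0 kcal/mol; the calculation at B3LYP-D3(BJ)/def2-TZVP has -37.5 kcal/mol, a gap of 0.5 kcal/mol, inside the margin.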